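One bond has to be made in `COC[N+:6](=[CH2:7])[C-:9](C(C)=O)[C:3](C)=[O:4]>>COC[N:6]1[CH2:7][O:4][C:3](C)=[C:9]1C(C)=O`: C7-O4 forms, and the drawing shows no bond that breaks. Around it, N6-C7 drops to a single bond, C3-O4 drops to a single bond, and C9-C3 rises to a double bond. The step drawn here, read from left to right, is a ring closure of an acyl azomethine ylide to a 4-oxazoline. The reactant carries a formal positive charge on N6 and a formal negative charge on C9, and the product carries neither. C9 bears two acetyl groups: one of them supplies C3 and O4, and the other stays an acetyl group on C9. The product holds a five-membered ring of one nitrogen, one oxygen and three carbons.

How high is the saddle point between these two structures? Does its height read the same in each kind of energy, and from where is it counted? Numbers need a convention: energies are given in electronic energy at ωB97M-V/def2-TZVP//B3LYP-D3(BJ)/def2-SVP in the gas phase, unless something else is named, and a barrier is counted from the reactant at its lowest located minimum. For this saddle point, the calculation finds a barrier of 0.9 kcal/mol in electronic energy above the reactant at its lowest located minimum at ωB97M-V/def2-TZVP//B3LYP-D3(BJ)/def2-SVP in the gas phase.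

The bare electronic energy is one way of quoting the saddle point among several. With zero-point energy included, the calculation arrives at a barrier of 0.8 kcal/mol in electronic energy with zero-point energy above the reactant at its lowest located minimum at ωB97M-V/def2-TZVP//B3LYP-D3(BJ)/def2-SVP in the gas phase. The next kind of energy is enthalpy, and here the step has a barrier of 0.4 kcal/mol in enthalpy above the reactant at its lowest located minimum at ωB97M-V/def2-TZVP//B3LYP-D3(BJ)/def2-SVP in the gas phase. Going from electronic energy to enthalpy at B3LYP-D3(BJ)/def2-SVP in the gas phase moves the barrier, counted from the reactant at its lowest located minimum, by 0.5 kcal/mol, which counts as about the same. Free energy comes next, and its harmonic form gives a barrier of 1.0 kcal/mol in free energy (harmonic, 1 atm) above the reactant at its lowest located minimum at ωB97M-V/def2-TZVP//B3LYP-D3(BJ)/def2-SVP in the gas phase. Going from electronic energy to free energy (harmonic, 1 atm) at B3LYP-D3(BJ)/def2-SVP in the gas phase moves the barrier, counted from the reactant at its lowest located minimum, by 0.1 kcal/mol, which counts as about the same.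

The treatment of low modes after Grimme gives each vibration an entropy between that of a harmonic oscillator and that of a free rotor, nearer the rotor the softer the vibration, while zero-point energy and enthalpy stay harmonic. Treated this way, the vibrations give a barrier of 1.0 kcal/mol in free energy (low modes after Grimme, 1 atm) above the reactant at its lowest located minimum at ωB97M-V/def2-TZVP//B3LYP-D3(BJ)/def2-SVP in the gas phase.

The standard state is the remaining choice of this kind. With the harmonic form, the change of standard state brings a barrier of 1.0 kcal/mol in free energy (harmonic, 1 M) above the reactant at its lowest located minimum at ωB97M-V/def2-TZVP//B3LYP-D3(BJ)/def2-SVP in the gas phase. With the low modes after Grimme, the calculation reports a barrier of 1.0 kcal/mol in free energy (low modes after Grimme, 1 M) above the reactant at its lowest located minimum at ωB97M-V/def2-TZVP//B3LYP-D3(BJ)/def2-SVP in the gas phase.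

Where does the count begin? The reactant is one molecule, so separated partners play no part here. The minimum at the reactant end of the path offers a starting point of its own, and counted from there the step has a barrier of 0.9 kcal/mol in electronic energy above the minimum at the reactant end of the path at ωB97M-V/def2-TZVP//B3LYP-D3(BJ)/def2-SVP in the gas phase.

Where does the step lead? The step shows a reaction energy of -18.2 kcal/mol in electronic energy between the minima at the two ends of the path at ωB97M-V/def2-TZVP//B3LYP-D3(BJ)/def2-SVP in the gas phase. It also shows a reaction energy of -13.2 kcal/mol in electronic energy between the minima at the two ends of the path at B3LYP-D3(BJ)/def2-SVP in the gas phase.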